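Look at what sits on the reacting atoms of the reactant `[H]/[N:9]=[C:8](C)/[C:3](N)=[CH:2]\C[CH3:7]`: C8 carries a methyl group, C3 an amino group, and C2 a two-carbon chain that ends in C7. N9 carries one hydrogen, and H7 is one of the hydrogens on the methyl end at C7. The product you have to reach is `C/[C:8]([NH2:9])=[C:3](\N)[CH:2]1C[CH2:7]1`, and it has a three-membered ring.

What must change? C2-C7 forms, N9-H7 forms and C7-H7 breaks. C8-N9 drops to a single bond, C3-C8 rises to a double bond and C2-C3 drops to a single bond. At the transition state the reacting atoms form a ring of six atoms.

Now, what would you expect from the structures alone? The forecaster judged H7 to be an unactivated alkyl hydrogen. It reasoned that the new bond would close a three-membered ring. The transition state should therefore be late, with H7 largely transferred and C2-C7 still long. The forecaster expected C7-H7 to stretch before N9-H7 had formed to any degree. It argued that one saddle point could not synchronize the hydrogen transfer and the ring closure. The path would then run in two stages, with hydrogen migration first and collapse to the three-membered ring second. The forecaster judged its barrier from the unactivated hydrogen and the three-membered ring.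

Now to the calculation. The level is B3LYP-D3(BJ)/def2-SVP in the gas phase and the energies are given in electronic energy, unless something else is named; a barrier is counted from the minimum at the reactant end of the path. For the bonds, the bond orders are of Wiberg's kind, in the IAO basis.

Keep your eye on C2-C7 and C7-H7: at 1% of the stretch of the path in which the bonds change the electronic energy at B3LYP-D3(BJ)/def2-SVP in the gas phase is 19.6 kcal/mol above the minimum at the reactant end of the path, with C2-C7 at 2.30 Å (bond order 0.03), N9-H7 at 1.80 Å (0.06), C7-H7 at 1.09 Å (0.89).

Where does the transition state lie? The transition state lies at 35% of the stretch of the path in which the bonds change. Look at N9-H7 there: at 35% of the stretch of the path in which the bonds change the electronic energy at B3LYP-D3(BJ)/def2-SVP in the gas phase is 56.0 kcal/mol above the minimum at the reactant end of the path, with C2-C7 at 2.20 Å (bond order 0.35), N9-H7 at 1.12 Å (0.66), C7-H7 at 1.65 Å (0.25). The blind forecast that the transition state would be late holds: judged by how far the bond changes have come at the transition state, 61% on average (under 40% early, over 60% late), the transition state is late; the per cent of the stretch says where it lies on the way, which is another measure.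

Do the bonds change together or one after the other? Along the path C2-C7 lags behind N9-H7. For the two bonds to H7, the blind forecast that C7-H7 would change before N9-H7 along the path does not hold: along the path C7-H7 and N9-H7 change together. As for the shape of the path, the forecast that the path would run in two stages does not hold: the path has a single stage.

How high is the climb? The calculation gives a 61.6 kcal/mol barrier in electronic energy above the minimum at the reactant end of the path at ωB97M-V/def2-TZVP//B3LYP-D3(BJ)/def2-SVP in the gas phase. The path itself has a 56.0 kcal/mol barrier in electronic energy above the minimum at the reactant end of the path at B3LYP-D3(BJ)/def2-SVP in the gas phase. The blind forecast of 46.0 kcal/mol for the barrier in electronic energy above the minimum at the reactant end of the path at B3LYP-D3(BJ)/def2-SVP in the gas phase lies 10.0 kcal/mol under the calculated value.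

The point at 35% of the stretch of the path in which the bonds change is not the path's end: its energy stands 38.7 kcal/mol above the minimum at the product end of the path. The step carries a reaction energy of 17.3 kcal/mol in electronic energy between the minima at the two ends of the path at B3LYP-D3(BJ)/def2-SVP in the gas phase.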